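Let us start with what the forecaster could see, and what not. It saw the drawn structures, the list of bonds that change, and the method to be used; it saw no computed energy, no length, no bond order. You have the same starting point in `C[CH:6]1[NH:3][O:9][N:1](O)[CH2:5]1`. The ring as drawn has five members: C6, N3, O9, N1 and C5. C6 bears a methyl group and N1 bears a hydroxyl group. What has to happen to reach `C/[CH:6]=[NH+:3]/[O-:9]` and `O[N:1]=[CH2:5]`? C6-C5 breaks and N1-O9 breaks, so the ring falls into two fragments. C6-N3 rises to a double bond in one fragment. C5-N1 rises to a double bond in the other.

How did the forecast go from there? The forecaster reasoned that two sigma bonds would be traded for two weaker pi bonds. It reasoned that the step should therefore cost energy overall, and that the polar new pi bonds would give little of it back. From this the forecaster concluded that the transition state would look like the products, and it expected a barrier toward the upper end for a thermal ring opening of this kind. On the two distances, the forecaster thought the nitrogen-oxygen bond was weak and would be clearly stretched at the saddle point. It expected the carbon-carbon bond to be the longer of the two, because the forecaster assumed that it carried the greater reorganisation from sigma to pi.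

Now to the optimised saddle point, where the reacting atoms form a ring of five. Take the carbon-carbon distance, which starts with C6-C5 at 1.54 Å at the reactant end of the path. The saddle point has C6-C5 at 1.90 Å at the transition state. The forecast of 2.25 Å for C6-C5 was 0.35 Å too long. And the other breaking bond? Its starting value is N1-O9 at 1.39 Å at the reactant end of the path. In the saddle geometry you find N1-O9 at 2.30 Å at the transition state. For this distance, the forecast of 2.05 Å for N1-O9 was 0.25 Å too short.

How far along are the two bonds electronically? A word on conventions: the charges are IAO charges and the bond orders are of Wiberg's kind, in the IAO basis, at B3LYP-D3(BJ)/def2-SVP. By that count, C6-C5 has made 45% of its change in bond order at the transition state, and N1-O9 has made 71% of its change in bond order. Averaging is the natural next step: on average the two breaking bonds stand at 58% of their change in bond order. On the position of the saddle point along the path, the blind forecast that the transition state would be late does not hold: this is a central transition state.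

What remains is the height. Before any energy, note that energies are given in electronic energy at ωB97M-V/def2-TZVP//B3LYP-D3(BJ)/def2-SVP in the gas phase, unless something else is named, and a barrier is counted from the minimum at the reactant end of the path. The reaction as a whole comes with a -5.1 kcal/mol reaction energy in electronic energy between the minima at the two ends of the path at ωB97M-V/def2-TZVP//B3LYP-D3(BJ)/def2-SVP in the gas phase. You can also ask how the functional matters: with the saddle point and the minima on both sides kept as optimised at B3LYP-D3(BJ)/def2-SVP, the barrier in electronic energy above the minimum at the reactant end of the path in the gas phase comes to 14.2 kcal/mol at B3LYP-D3(BJ)/def2-SVP, 25.7 kcal/mol at M06-2X/def2-TZVP and 26.2 kcal/mol at ωB97M-V/def2-TZVP. The blind forecast of 39.0 kcal/mol for the barrier in electronic energy above the minimum at the reactant end of the path at ωB97M-V/def2-TZVP//B3LYP-D3(BJ)/def2-SVP in the gas phase was 12.8 kcal/mol too high.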